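I start with what is drawn in `N[C:1](C1C[CH2:3]1)=[O:2]`. C1 is the carbonyl carbon of an amide group. It carries the amino nitrogen, the double bond to O2, and one carbon of a cyclopropane ring. C3 is a ring carbon next to that attachment point, and it carries H3. So C3 stands two bonds away from C1, and H3 three.

Now the product, `N[C+:1]([C@@H]1C[CH-:3]1)[OH:2]`. The former H3 sits on O2. C3 has a formal negative charge, C1 a formal positive one. The three-membered ring is still there. I read off the changes. C3-H3 breaks. O2-H3 forms. C1-O2 drops to a single bond. That is one hydrogen moved from carbon to oxygen, inside one molecule.

Which atoms take part at the saddle point? I count C1, O2, H3, C3 and the ring carbon between C3 and C1. At the saddle point the reacting atoms form a ring of five atoms.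

How high is the climb? And how much does the number move when the level changes? I fix the convention before any energy: what follows is electronic energy at B3LYP-D3(BJ)/def2-SVP in the gas phase wherever nothing else is named, with each barrier counted from the minimum at the reactant end of the path.

For the geometry's own level, the calculation gives a barrier of 95.9 kcal/mol in electronic energy above the minimum at the reactant end of the path at B3LYP-D3(BJ)/def2-SVP in the gas phase. The other end of the path comes out with a reaction energy of 78.1 kcal/mol in electronic energy between the minima at the two ends of the path at B3LYP-D3(BJ)/def2-SVP in the gas phase.

Next I take the same functional with the dispersion term removed. The calculation gives a barrier of 96.1 kcal/mol in electronic energy above the minimum at the reactant end of the path at B3LYP/def2-SVP//B3LYP-D3(BJ)/def2-SVP in the gas phase. For that term the calculation says that at B3LYP-D3(BJ)/def2-SVP, in electronic energy, the D3(BJ) dispersion term moves the barrier, counted from the minimum at the reactant end of the path, by 0.3 kcal/mol, which counts as about the same. The reaction energy comes next, and the calculation gives a reaction energy of 78.3 kcal/mol in electronic energy between the minima at the two ends of the path at B3LYP/def2-SVP//B3LYP-D3(BJ)/def2-SVP in the gas phase.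

Then the other functional, with the other basis set. Here the calculation gives a barrier of 97.5 kcal/mol in electronic energy above the minimum at the reactant end of the path at M06-2X/def2-TZVP//B3LYP-D3(BJ)/def2-SVP in the gas phase. For the two ends it gives a reaction energy of 77.3 kcal/mol in electronic energy between the minima at the two ends of the path at M06-2X/def2-TZVP//B3LYP-D3(BJ)/def2-SVP in the gas phase. What is the shift of the barrier against the geometry's own level? By the calculation, going from B3LYP-D3(BJ)/def2-SVP to M06-2X/def2-TZVP//B3LYP-D3(BJ)/def2-SVP, in electronic energy in the gas phase, raises the barrier, counted from the minimum at the reactant end of the path, by 1.7 kcal/mol.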